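The bonds to be made and broken are named by the labels of the step `C#[C:6][O:2][CH:1](N)[O:7]C>>N[CH:1]=[O:2].C#[C:6][O:7]C`: O7-C6 forms, O2-C6 breaks, C1-O7 breaks, and C1-O2 rises to a double bond. Steps of two public data sets, computed anew, with the same pattern of forming, breaking and order-changing bonds between the same elements make up its class.

The reactant, `C#[C:6][O:2][CH:1](N)[O:7]C`, is an open-chain molecule built around C1. This saturated carbon carries four substituents: a hydrogen, an amino group, O2 and O7. O7 is the oxygen of a methoxy group, joined by single bonds to C1 and to a methyl carbon. O2 links C1 to C6, and C6 is the inner carbon of an ethynyl group, bound through a triple bond to a terminal carbon that bears a hydrogen. C1 thus stands at the meeting point of three heteroatoms, two oxygens and one nitrogen, and O2 bridges it to the alkyne.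

The amino group, the hydrogen on C1, the methyl group and the triple bond are spectators as drawn: none of their bonds stands among those that change. The methoxy oxygen O7 passes from C1 to C6, while O2 stays on C1 and parts from C6. In this way C6 exchanges one oxygen partner for another. At the saddle point the reacting atoms C1, O2, C6 and O7 form a ring of four atoms.

One molecule becomes two. Formamide, `N[CH:1]=[O:2]`, has its new double bond between C1 and O2, and C1 now bears that oxygen, the hydrogen and the amino group. Methoxyethyne, `C#[C:6][O:7]C`, has its new bond between C6 and O7, and O7 now bears C6 and the methyl group. All three structures are drawn neutral, and none contains a ring.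

Counted from the minimum at the reactant end of the path: electronic energies, gas phase, geometries from B3LYP-D3(BJ)/def2-SVP throughout.

From B3LYP/def2-SVP to B3LYP-D3(BJ)/def2-SVP this step's barrier goes from 55.6 kcal/mol to 54.9 kcal/mol: by -0.7 kcal/mol. Of its class 112 steps are computed alike: for them that move has a median of -0.7 kcal/mol, and eight of ten lie between -1.5 kcal/mol and -0.1 kcal/mol: this step lies inside that span. For a next step of this class computed alike: add the class's median to the barrier at B3LYP/def2-SVP and allow for 0.8 kcal/mol: in eight of ten or more of these steps the sum lay that near the barrier at B3LYP-D3(BJ)/def2-SVP. On this step itself 55.6 kcal/mol with the median added gives 54.9 kcal/mol, 0.0 kcal/mol from the 54.9 kcal/mol at B3LYP-D3(BJ)/def2-SVP: within that allowance; taken as it is, the barrier at B3LYP/def2-SVP misses that at B3LYP-D3(BJ)/def2-SVP by 0.7 kcal/mol; this step is one of the 112 steps counted.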